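`C[C:4](C[CH:5]=O)=[C:6](N)N`

Two amino groups on C6, a methyl group on C4, and an aldehyde carbon, C5, one methylene away from C4: that much you can read straight off `C[C:4](C[CH:5]=O)=[C:6](N)N>>C[C@:4]1([CH:6](N)N)C[C:5]1=O`. A class here gathers steps in which the same bonds change; in this step a carbon-carbon bond forms, a carbon-hydrogen bond forms, a carbon-hydrogen bond breaks and a carbon-carbon double bond becomes a single bond; its fellow members are steps that start from one molecule, from a public data set, recomputed here. Membership goes by the changing bonds and by which of them share an atom, not by what else the molecule bears; the largest member has 9 non-hydrogen atoms.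

What do you have in hand? One open chain, whose carbon-carbon double bond joins C4 to C6, with a carbonyl group at the other end, where C5 carries the oxygen and H5. Which bonds change, and between which atoms? C5-H5 breaks and C6-H5 forms, which takes the hydrogen from C5 across to C6. C4-C5 forms, and C6-C4 drops to a single bond. At the saddle point, C4, C5, H5 and C6 make up a ring of four reacting atoms. And what do you get? You get `C[C@:4]1([CH:6](N)N)C[C:5]1=O`, with a new ring of three carbons: C4, the methylene carbon and C5. C5 is now a ketone carbon. C6, bonded to the ring at C4, now bears H5 beside its two amino groups.

Geometries from B3LYP-D3(BJ)/def2-SVP; on them electronic energies in the gas phase, barriers from the minimum at the reactant end of the path. This step's barrier reads 66.7 kcal/mol at M06-2X/def2-TZVP and 66.8 kcal/mol at ωB97M-V/def2-TZVP, a move by +0.1 kcal/mol. Its class, 53 steps computed alike, has a median of -0.5 kcal/mol for that change, with eight of ten from -2.0 kcal/mol to +0.8 kcal/mol: this step lies inside that span. A small median move, -0.5 kcal/mol: the allowance is what to mind; for a next step of this class computed alike, add the class's median to its barrier at M06-2X/def2-TZVP and allow 1.5 kcal/mol either way for the barrier at ωB97M-V/def2-TZVP: eight of ten or more of the counted steps lay inside. Taken as it is, this step's barrier at M06-2X/def2-TZVP misses the one at ωB97M-V/def2-TZVP by 0.1 kcal/mol; with the median added the sum reads 66.2 kcal/mol and misses by 0.6 kcal/mol: within the allowance; on this step the median added makes the miss larger, not smaller. The 53 steps counted include this step.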